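Take the reaction as drawn and read off the bonds to be made and broken: `C=C/C=C/[c:3]1o[cH:5][cH:7][cH:9]1.COC(=O)[CH:6]=[CH2:8]>>C=C/C=C/[C@:3]12O[C@H:5]([CH:7]=[CH:9]1)[C@H:6](C(=O)OC)[CH2:8]2`. C3-C8 and C5-C6 form, and no bond breaks. C8-C6 drops to a single bond, C3-C9 drops to a single bond, C7-C5 drops to a single bond, and C9-C7 rises to a double bond. As drawn, from left to right, this step is a Diels-Alder reaction. Partner A is `C=C/C=C/[c:3]1[cH:9][cH:7][cH:5]o1`, which bears C3, C5, C7 and C9, and partner B is `[CH2:8]=[CH:6]C(=O)OC`, which bears C6 and C8.

What do you find on the reacting atoms? C3 carries the four-carbon chain with its two double bonds, and C5 carries a hydrogen. C6 carries the ester group, and C8 is a methylene end. In the product, C3, C9, C7, C5, C6 and C8 make a six-membered ring, and the ring oxygen bridges C3 and C5. So you have three questions to put. How long are the new bonds at the transition state, how far has each come, and which partner gives electrons?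

The transition state is endo, and its reacting atoms form a ring of six atoms. Its geometry has C3-C8 at 2.01 Å and C5-C6 at 2.13 Å at the transition state. How far along are these bonds? By bond order is meant the Wiberg bond order in the IAO basis, by charge the IAO charge, at B3LYP-D3(BJ)/def2-SVP. You find C3-C8 with a bond order of 0.50 at the transition state and C5-C6 with a bond order of 0.42. Put as progress, C3-C8 has covered 54% of the way to its product bond order, and C5-C6 has covered 45% of the way to its product bond order. For the pair, the calculation finds a synchronicity of 0.91 at the transition state.

What about the ring of partner A? The optimised structure has C9-C7 with a bond order of 1.62 at the transition state, C3-C9 with a bond order of 1.18 and C7-C5 with a bond order of 1.25. In partner B, you see C8-C6 with a bond order of 1.34.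

Where between reactant and product does this point lie? The two forming bonds have made 50% of their change in bond order on average, and the saddle point is central. The path runs in one stage.

Now, which way does the charge go? Partner A has given up 0.14 e of charge at the transition state, and partner B has taken up 0.14 e of charge at the transition state. And the frontier orbitals? The gap from the HOMO of partner A to the LUMO of partner B at B3LYP-D3(BJ)/def2-SVP, 4.1 eV, is smaller than the gap from the HOMO of partner B to the LUMO of partner A at B3LYP-D3(BJ)/def2-SVP, 6.1 eV.

How high is the climb, then? Unless something else is named, barriers are counted from the separated molecules and given in electronic energy with zero-point energy, in the gas phase, at ωB97M-V/def2-TZVP//B3LYP-D3(BJ)/def2-SVP. The calculation gives a barrier of 20.1 kcal/mol at ωB97M-V/def2-TZVP//B3LYP-D3(BJ)/def2-SVP in the gas phase, in electronic energy with zero-point energy, above the separated molecules. And where does the step end? It ends with a -7.3 kcal/mol reaction energy at ωB97M-V/def2-TZVP//B3LYP-D3(BJ)/def2-SVP in the gas phase, in electronic energy with zero-point energy, between the separate, relaxed molecules of the two sides.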